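Notes to self on the cyano shift in the oxime series. Start from the drawing. In `N#[C:7][CH2:1]/[CH:9]=[N:2]/O` the cyano carbon C7 sits on the methylene carbon C1, C1 is bonded to C9, C9 has a double bond to the oxime nitrogen N2, and N2 carries a hydroxy group. Each reacting atom has neighbours worth noting: C1 has two hydrogens and the cyano group, N2 has its hydroxy group, and C9 has the one position that varies.

The step for the hydrogen member is `N#[C:7][CH2:1]/[CH:9]=[N:2]/O>>N#[C:7][N:2](O)[CH:9]=[CH2:1]`. The cyano group moves from carbon to nitrogen. N2-C7 forms and C1-C7 breaks. C9-N2 drops to a single bond and C1-C9 rises to a double bond. The product `[CH2:1]=[CH:9][N:2](O)[C:7]#N` has a methylene end doubly bonded to C9, and N2 now holds the cyano group, the hydroxy group and C9. At the transition state the reacting atoms form a ring of four atoms in every member. Going round it: C1 to C9, C9 to N2, N2 to C7, C7 back to C1.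

What differs is the group on C9. The hydrogen member is the one drawn above, the amino member is `N#[C:7][CH2:1]/[C:9](N)=[N:2]/O`, the hydroxy member is `N#[C:7][CH2:1]/[C:9](O)=[N:2]/O` and the methyl member is `C/[C:9]([CH2:1][C:7]#N)=[N:2]\O`. Their products are `[CH2:1]=[C:9](N)[N:2](O)[C:7]#N`, `[CH2:1]=[C:9](O)[N:2](O)[C:7]#N` and `[CH2:1]=[C:9](C)[N:2](O)[C:7]#N`. C9 belongs to neither N2-C7 nor C1-C7, but it is bonded to both C1 and N2, and it is the middle atom of the three-atom chain that the cyano group travels along. The varied group therefore sits on the ring at the transition state, on the atom opposite C7.

As drawn, the members fall into two pairs. The amino and hydroxy members bond a heteroatom to C9, nitrogen in one and oxygen in the other, and that atom carries hydrogens of its own. In these two, C9 in the reactant is bonded to two nitrogens or to a nitrogen and an oxygen. The hydrogen and methyl members bond C9 to hydrogen or to carbon. The ring size is the same throughout, and N2 takes up the cyano group in all four.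

What might one work out from these drawings alone? The forecaster pictured C7 bridging C1 and N2 at once, with both bonds long. It reasoned that the cyano group would lean toward leaving as an anion, with partial positive character spread over the three-atom unit. In the forecaster's view C9 would look like an electron-poor centre at that point. The forecaster argued that a lone pair on C9 should feed that centre and lower the barrier. The forecaster reasoned that the amino group should give the lowest barrier because it would be the stronger donor. The forecaster judged that the hydroxy group would be a weaker donor but still a far better one than an alkyl group, and that it would come second. The forecaster expected that methyl would help only weakly but would still lower the barrier relative to hydrogen. The forecaster expected that the hydrogen member would have the highest barrier because nothing on C9 would stabilize the bridged geometry.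

Time for numbers. Unless something else is named, an energy here is an electronic energy at ωB97M-V/def2-TZVP on geometries from B3LYP-D3(BJ)/def2-SVP in the gas phase, and a barrier is counted from the minimum at the reactant end of the path.

Now the barriers. The blind forecast that the barriers would rise in the order the amino member, the hydroxy member, the methyl member and the hydrogen member does not hold: in rising order of the barrier in electronic energy above the minimum at the reactant end of the path at ωB97M-V/def2-TZVP//B3LYP-D3(BJ)/def2-SVP in the gas phase: the amino member, 68.9 kcal/mol; the methyl member, 73.6 kcal/mol; the hydrogen member, 76.4 kcal/mol, and the hydroxy member, 77.4 kcal/mol, about the same. Between these four lies a range of 8.5 kcal/mol between the lowest and the highest value of the barrier in electronic energy above the minimum at the reactant end of the path at ωB97M-V/def2-TZVP//B3LYP-D3(BJ)/def2-SVP in the gas phase in the series. For comparison there is also a range of 9.0 kcal/mol between the lowest and the highest value of the barrier in electronic energy above the minimum at the reactant end of the path at B3LYP-D3(BJ)/def2-SVP in the gas phase in the series.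

From here on, one quantity at a time, starting with the two ends of each path. In rising order of the reaction energy in electronic energy between the minima at the two ends of the path at ωB97M-V/def2-TZVP//B3LYP-D3(BJ)/def2-SVP in the gas phase: the hydrogen member, 23.0 kcal/mol; the methyl member, 24.3 kcal/mol; the amino member, 29.0 kcal/mol; the hydroxy member, 31.7 kcal/mol. Does the reaction energy go along with the barrier here?

Among the four members, in three of the five pairs that differ in both, the lower barrier in electronic energy above the minimum at the reactant end of the path at ωB97M-V/def2-TZVP//B3LYP-D3(BJ)/def2-SVP in the gas phase goes with the higher reaction energy between the minima at the two ends of the path, in the other two with the lower: the two do not go one way together.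

The atoms at the transition state come next. The bond orders are of Wiberg's kind, in the IAO basis and the charges are IAO charges, at B3LYP-D3(BJ)/def2-SVP. Start with N2, the atom that receives the cyano group. In rising order of the charge on N2 at the transition state: the hydroxy member, 0.02 e, and the amino member, 0.03 e, about the same; the methyl member, 0.09 e, and the hydrogen member, 0.10 e, about the same. Does the charge on N2 go along with the barrier here?

Among the four members, in two of the three pairs that differ in both, the lower barrier in electronic energy above the minimum at the reactant end of the path at ωB97M-V/def2-TZVP//B3LYP-D3(BJ)/def2-SVP in the gas phase goes with the less positive charge on N2 at the transition state, in the other one with the more positive: the two do not go one way together; in two further pairs the barrier differs though that charge does not.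

Now C1, the atom that gives up the cyano group. The calculation places -0.38 e on C1 at the transition state of the hydrogen member and -0.40 e on C1 at the transition state of the methyl member. Beside these stand -0.44 e on C1 at the transition state of the amino member and -0.41 e on C1 at the transition state of the hydroxy member. The migrating carbon itself carries 0.12 e on C7 at the transition state of the hydrogen member and 0.12 e on C7 at the transition state of the methyl member. In the other pair it has 0.13 e on C7 at the transition state of the amino member and 0.13 e on C7 at the transition state of the hydroxy member.

Then the distances around C7. The hydrogen member shows N2-C7 at 1.48 Å and C1-C7 at 1.92 Å at the transition state of the hydrogen member. N2-C7 is further along than C1-C7 at the transition state of the hydrogen member. The remaining three members have N2-C7 at 1.47 Å and C1-C7 at 1.93 Å at the transition state of the methyl member, N2-C7 at 1.46 Å and C1-C7 at 1.95 Å at the transition state of the amino member and N2-C7 at 1.48 Å and C1-C7 at 1.92 Å at the transition state of the hydroxy member. The transition state is late in all four members.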